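`C/[N:5]=[C:3](/C)[C:4](N)=[C:8](N)N`

The forecaster's first thought was that the chain N5, C3, C4, C8 should fold into a four-membered ring by joining its two terminal atoms. The forecaster reasoned that two double bonds would be traded for one single bond and one double bond inside a small ring, so that the product should lie above the reactant in energy. It reasoned that the two amino groups on C8 would ease the change of that carbon from trigonal to tetrahedral, and that this would take something off the barrier. The forecaster thought that the twisting needed for closure and the loss of conjugation would nevertheless keep the barrier high. From an energetically costly product the forecaster inferred that the transition state should look like the ring, and that the new bond should be short there.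

What can be read off the drawing alone? The reactant is `C/[N:5]=[C:3](/C)[C:4](N)=[C:8](N)N` and the product is `C[N:5]1[C:8](N)(N)[C:4](N)=[C:3]1C`. C8-N5 forms, and the four labelled atoms make the ring. In the drawn structures C4-C8 drops to a single bond, C4-C3 rises to a double bond, and C3-N5 drops to a single bond. Nothing is lost from the molecule, and one molecule stands on each side.

How close are the two ring-closing atoms at the saddle point? The calculation gives a C8-N5 distance of 2.31 Å at the transition state. A distance says nothing by itself about bonding, and a definition has to come in: the charges are IAO charges and the bond orders are of Wiberg's kind, in the IAO basis, at B3LYP-D3(BJ)/def2-SVP on the data set's geometries. With that fixed, the calculation finds C8-N5 with a bond order of 0.32 at the transition state, and on how much of its change that is: C8-N5 stands at 35% of its change in bond order. What of the three bonds of the old chain? The same picture shows C4-C8 with a bond order of 1.05, C4-C3 with a bond order of 1.57 and C3-N5 with a bond order of 1.24. And how is charge shared between the two atoms that join? The calculation puts C8 with a charge of 0.29 e beside N5 with a charge of -0.48 e.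

Before any energy is quoted, its convention has to be known: the level is B3LYP-D3/TZVP in the gas phase and the energies are given in electronic energy, unless something else is named; a barrier is counted from the reactant as the data set optimised it on its own. The energies are the RGD1 data set's own, at B3LYP-D3/TZVP; the set assigned the saddle point to this reaction with a trained classifier and reports no path followed from it at a DFT level; bond orders and charges are ours, at B3LYP-D3(BJ)/def2-SVP on the data set's geometries. How high is the climb? The calculation gives a barrier in electronic energy at B3LYP-D3/TZVP in the gas phase (above the reactant as the data set optimised it on its own) that comes to 43.1 kcal/mol. Where does the ring stand against the open chain? The calculation gives a reaction energy in electronic energy at B3LYP-D3/TZVP in the gas phase (between the molecules of the two sides, each as the data set optimised it on its own) that comes to 22.6 kcal/mol. What does the way back cost? For ring opening the calculation gives a 20.5 kcal/mol reverse barrier in electronic energy at B3LYP-D3/TZVP in the gas phase (above the product as the data set optimised it on its own).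

Now the verdicts, item by item. On the height of the barrier: the blind forecast of 38.0 kcal/mol for the barrier in electronic energy at B3LYP-D3/TZVP in the gas phase (above the reactant as the data set optimised it on its own) came out 5.1 kcal/mol too low. On the length of the new bond: the blind forecast of 2.00 Å for C8-N5 at the transition state came out 0.31 Å too short. On the look of the saddle point: the blind forecast that the transition state would be late does not hold: the transition state is early.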